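I start from what is drawn: `C/[N:7]=[N+:6](\C)[N-:5]C(=O)C(F)(F)F.C/[CH:3]=[CH:9]/OC(F)(F)F>>C[N:7]1[N:6](C)[N:5](C(=O)C(F)(F)F)[C@H:9](OC(F)(F)F)[C@H:3]1C`. On the left, N5 carries a trifluoroacetyl group and a formal negative charge. N6, in the middle, carries a methyl group and a formal positive charge. N7, at the other end, carries a methyl group too. In the alkene, C3 bears a methyl group and C9 bears a trifluoromethoxy group.

Now I pair the ends. N7 meets C3, and N5 meets C9. Two bonds form, N7-C3 and N5-C9. N7-N6 drops to a single bond. C3-C9 drops to a single bond. The product is a five-membered ring with three nitrogens in a row and two carbons. As drawn, from left to right, this step is a 1,3-dipolar cycloaddition of an azimine to an alkene.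

The transition state of this step is endo. Endo and exo go by the alkene's methyl group here, and not by its ether group. The saddle point and the minima on both sides were optimised at B3LYP-D3(BJ)/def2-SVP. Every other level I use is a single point on those geometries. How high is the barrier at each level? How far do the numbers differ from level to level? I take them one at a time.

Barriers are counted from the separated molecules; unless something else is named they are given in electronic energy, in the gas phase, at B3LYP-D3(BJ)/def2-SVP. On its own geometry level, the step has a barrier in electronic energy above the separated molecules at B3LYP-D3(BJ)/def2-SVP in the gas phase that comes to 7.8 kcal/mol. I move to the next name and write down a barrier in electronic energy above the separated molecules at M06-2X/6-311+G(d,p)//B3LYP-D3(BJ)/def2-SVP in the gas phase that comes to 14.5 kcal/mol. The remaining level assigns this saddle point a barrier in electronic energy above the separated molecules at PBE0-D3(BJ)/def2-SVP//B3LYP-D3(BJ)/def2-SVP in the gas phase that comes to 7.2 kcal/mol.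

Now the product against the two reactants. I begin again with the geometry's own level, which has a reaction energy in electronic energy between the separate, relaxed molecules of the two sides at B3LYP-D3(BJ)/def2-SVP in the gas phase that comes to -46.0 kcal/mol. The next level brings a reaction energy in electronic energy between the separate, relaxed molecules of the two sides at M06-2X/6-311+G(d,p)//B3LYP-D3(BJ)/def2-SVP in the gas phase that comes to -47.7 kcal/mol. The remaining level gives this step a reaction energy in electronic energy between the separate, relaxed molecules of the two sides at PBE0-D3(BJ)/def2-SVP//B3LYP-D3(BJ)/def2-SVP in the gas phase that comes to -53.3 kcal/mol.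

How far does each single-point level stand from the geometry's own level? I keep the same order. Going from B3LYP-D3(BJ)/def2-SVP to M06-2X/6-311+G(d,p)//B3LYP-D3(BJ)/def2-SVP, in electronic energy in the gas phase, raises the barrier, counted from the separated molecules, by 6.7 kcal/mol. And for the remaining level, going from B3LYP-D3(BJ)/def2-SVP to PBE0-D3(BJ)/def2-SVP//B3LYP-D3(BJ)/def2-SVP, in electronic energy in the gas phase, moves the barrier, counted from the separated molecules, by 0.6 kcal/mol, which counts as about the same.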